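The forecaster could see the drawn structures, the list of bonds that change, and the kind of calculation that was asked for. It saw none of the calculated numbers: no energy, no distance, no bond order.

The structures themselves are quickly read. The reactants are dihydrogen, `[H][H]`, and the cumulated chain `N=[C:4]=[N:5]/N=N\O`. In that chain C4 is double-bonded to a terminal nitrogen that carries a hydrogen, and on its other side to N5. N5 in turn carries a nitrogen-nitrogen double bond that closes with a hydroxyl group. The product is one molecule, `[H]/N=[CH:4]/[NH:5]/N=N\O`. Between the two drawings C4-Ha forms, N5-Hb forms and Hb-Ha breaks, while N5-C4 drops to a single bond. The four reacting atoms, C4, N5, Hb and Ha, make up a ring of four at the saddle point.

From this the forecaster reasoned that a four-membered arrangement would be an unfavourable way to add dihydrogen. It thought that the hydrogen molecule would have to be stretched and polarised while the pi bond is given up, and that orbital overlap in such a ring should be poor. The forecaster argued that the groups on the reacting atoms should help somewhat. It pictured the carbon as the electrophilic site that would take the hydride-like hydrogen, and it pictured the nitrogen as the site that would take the proton-like one. In the forecaster's view these effects would ease the barrier but would not remove the penalty of the four-centre ring. For the geometry it expected the bond between the two hydrogens to be stretched but not yet broken, and it expected the new bond to carbon to be long still. The forecaster judged that breaking and forming would both be about equally advanced, and it concluded that the transition state should be central.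

Now the geometry that the calculation gives. The saddle point shows lengths of 1.49 Å for C4-Ha and 1.40 Å for N5-Hb and 1.00 Å for Hb-Ha at the transition state. A word on terms for what comes next: by bond order is meant the Wiberg bond order in the IAO basis, by charge the IAO charge, at B3LYP-D3(BJ)/def2-SVP on the data set's geometries. On the two new bonds the calculation gives a bond order of 0.39 for C4-Ha at the transition state and a bond order of 0.35 for N5-Hb. The bond between the hydrogens shows a bond order of 0.37 for Hb-Ha, and the ring's heavy-atom bond shows a bond order of 1.42 for N5-C4. On how far the changes have come: the three forming and breaking bonds have made 48% of their change in bond order on average. By bond order, the breaking of Hb-Ha is further along than the forming of the two new bonds, whereas the forecaster had expected them to be about equally advanced. The charges the calculation gives on the two hydrogens are a charge of -0.07 e on Ha and a charge of 0.22 e on Hb.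

The energies need a convention: energies are given in electronic energy at B3LYP-D3/TZVP in the gas phase, unless something else is named, and a barrier is counted from the separate reactants, each as the data set optimised it on its own. The RGD1 data set gives the energies, at B3LYP-D3/TZVP; ours, on the set's geometries, are the bond orders and charges, at B3LYP-D3(BJ)/def2-SVP; the set assigned the saddle point to this reaction with a trained classifier, and it reports no path followed from it at a DFT level. For the addition the calculation gives a barrier of 60.5 kcal/mol in electronic energy at B3LYP-D3/TZVP in the gas phase (above the separate reactants, each as the data set optimised it on its own). For the two sides it gives a -38.0 kcal/mol reaction energy in electronic energy at B3LYP-D3/TZVP in the gas phase (between the molecules of the two sides, each as the data set optimised it on its own). For the way back it gives a reverse barrier of 98.5 kcal/mol in electronic energy at B3LYP-D3/TZVP in the gas phase (above the product as the data set optimised it on its own).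

That leaves the verdicts, item by item. On the barrier: the blind forecast of 60.0 kcal/mol for the barrier in electronic energy at B3LYP-D3/TZVP in the gas phase (above the separate reactants, each as the data set optimised it on its own) was 0.5 kcal/mol too low, which counts as a hit. On the new bond to carbon: the blind forecast of 1.48 Å for C4-Ha at the transition state was 0.01 Å too short, which counts as a hit. On the bond between the two hydrogens: the forecast of 1.02 Å for Hb-Ha was 0.02 Å too long, which counts as a hit. On the position of the saddle point: the blind forecast that the transition state would be central holds: the transition state is central.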